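Reading the azomethine ylide `C=C/[CH:4]=[N+:7](\C)[CH2-:5]` outward from its reacting atoms, C4 bears a vinyl group and one hydrogen, N7 bears a methyl group and the formal positive charge, and C5 is a methylene end with the formal negative charge. The terminal alkyne `CC(C)[C:6]#[CH:8]` is drawn with an isopropyl group on C6 and one hydrogen on C8. C4 and C5 are the two ends of the ylide that can take up new bonds, and C6 and C8 are the two ends of the alkyne. That leaves two pairings, and each closes a five-membered ring through N7.

One pairing goes by the name substituted carbon at unsubstituted carbon: `C=C/[CH:4]=[N+:7](\C)[CH2-:5].CC(C)[C:6]#[CH:8]>>C=C[C@@H:4]1[N:7](C)[CH2:5][C:6](C(C)C)=[CH:8]1`. Here C4-C8 and C5-C6 form, giving `C=C[C@H]1C=C(C(C)C)CN1C`. The other goes by the name substituted carbon at substituted carbon: `C=C/[CH:4]=[N+:7](\C)[CH2-:5].CC(C)[C:6]#[CH:8]>>C=C[C@H:4]1[N:7](C)[CH2:5][CH:8]=[C:6]1C(C)C`. Here C4-C6 and C5-C8 form, giving `C=C[C@@H:4]1[C:6](C(C)C)=[CH:8][CH2:5][N:7]1C`, in which the vinyl-bearing C4 and the isopropyl-bearing C6 are ring neighbours. On both paths C4-N7 drops to a single bond, and the ring of the product keeps one carbon-carbon double bond, between C6 and C8. The two products are constitutional isomers: the isopropyl group stands on the ring carbon next to C5 in one and on the ring carbon next to C4 in the other.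

The forecaster reasoned that neither partner had an activating group that could steer the pairing. The forecaster thought that the outcome would rest on how the two forming bonds would carry the substituents. It reasoned that joining C4 to C6 would bring two substituted centres into direct contact. It reasoned that pairing C4 with C8 and C5 with C6 would leave each new bond with at most one substituted partner. The forecaster expected that the substituted carbon at unsubstituted carbon path would have the lower barrier.

Energies are given in electronic energy at ωB97M-V/def2-TZVP//B3LYP-D3(BJ)/def2-SVP in the gas phase and a barrier is counted from the separated molecules, unless something else is named. On the two barriers: the blind forecast that the substituted carbon at unsubstituted carbon path would have the lower barrier does not hold: the barrier in electronic energy above the separated molecules at ωB97M-V/def2-TZVP//B3LYP-D3(BJ)/def2-SVP in the gas phase on the substituted carbon at unsubstituted carbon path, 1.0 kcal/mol, and that on the substituted carbon at substituted carbon path, 0.2 kcal/mol, are about the same.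

Next come the transition states, where the reacting atoms form a ring of five atoms on each path. Two contacts define each saddle point, and the geometry of each path is read from them. Bond orders are Wiberg bond orders in the IAO basis, at B3LYP-D3(BJ)/def2-SVP. C5-C6 at the transition state of the substituted carbon at unsubstituted carbon path, 2.40 Å, is shorter than C4-C8, 2.45 Å. For the progress of these two bonds, C4-C8 has covered 20% of the way to its product bond order at the transition state of the substituted carbon at unsubstituted carbon path, and C5-C6 has covered 23% of the way to its product bond order. Set beside each other, at the transition state of the substituted carbon at unsubstituted carbon path, C5-C6 and C4-C8 are about equally far along.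

Turning to the other pairing, C4-C6 at the transition state of the substituted carbon at substituted carbon path, 2.62 Å, is longer than C5-C8, 2.35 Å. Measured along the bond orders, C4-C6 has covered 15% of the way to its product bond order at the transition state of the substituted carbon at substituted carbon path, and C5-C8 has covered 24% of the way to its product bond order. As for the place of the saddle point on each profile, the transition state is early in both paths.

With both saddle points in hand, the comparison of the barriers comes back: the barrier in electronic energy above the separated molecules at ωB97M-V/def2-TZVP//B3LYP-D3(BJ)/def2-SVP in the gas phase of the substituted carbon at substituted carbon path and that of the substituted carbon at unsubstituted carbon path lie 0.8 kcal/mol apart, which counts as about the same. The substituted carbon at substituted carbon path and the substituted carbon at unsubstituted carbon path lie too close to name a winner.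

Beyond the saddle points, each path ends in its closed ring. The path through C4-C8 shows a reaction energy on the substituted carbon at unsubstituted carbon path of -82.5 kcal/mol in electronic energy between the separate, relaxed molecules of the two sides at ωB97M-V/def2-TZVP//B3LYP-D3(BJ)/def2-SVP in the gas phase. The path through C5-C8 shows a reaction energy on the substituted carbon at substituted carbon path of -83.5 kcal/mol in electronic energy between the separate, relaxed molecules of the two sides at ωB97M-V/def2-TZVP//B3LYP-D3(BJ)/def2-SVP in the gas phase. The same pair of barriers can also be read at the level used for the geometries, where the barrier in electronic energy above the separated molecules at B3LYP-D3(BJ)/def2-SVP in the gas phase on the substituted carbon at unsubstituted carbon path, -0.8 kcal/mol, is higher than that on the substituted carbon at substituted carbon path, -2.2 kcal/mol.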